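`C[CH2:3][OH:1].Fc1ccccc1[N:4]=[CH2:6]>>C[CH:3]=[O:1].Fc1ccccc1[NH:4][CH3:6]`

`C[CH2:3][OH:1].CC(C)[N:4]=[CH2:6]>>C[CH:3]=[O:1].CC(C)[NH:4][CH3:6]`

One class holds both reactions shown: taken from left to right as drawn, either one is an uncatalysed transfer of two hydrogens from an alcohol to an imine.

One group separates the two reactions: on N4, the 2-fluorophenyl member carries a 2-fluorophenyl ring where the isopropyl member carries an isopropyl group. The left-hand side of each reaction holds two molecules: the alcohol, in which C3 bears O1 and H3 and O1 bears H1, and the imine, in which N4 is doubly bonded to C6. The right-hand side also holds two molecules: an aldehyde, with C3 doubly bonded to O1, and an amine, with the former H1 on N4 and the former H3 on C6. In both members, H3-C6 and H1-N4 are the new bonds, and H3-C3 and O1-H1 are gone. C3-O1 rises to a double bond, and C6-N4 drops to a single bond. The changed group is bonded directly to N4, an atom whose bonds change, in the imine on the left and in the amine on the right. C3 and O1 belong to the other molecule on each side. In the 2-fluorophenyl member, a ring carbon is bonded to N4 and the fluorine stands on the ring carbon next to it. In the isopropyl member, the central carbon of the group is bonded to N4 and bears two methyl groups.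

Structures are not part of the comparison: reactants and products are those optimised at B3LYP-D3(BJ)/def2-SVP for both levels; the four reaction energies are electronic energies, computed for the gas phase; a reaction energy is, for both members, the difference between the separate, relaxed molecules of the two sides, left-hand side subtracted from right-hand side; which member has the lower, that is the more negative, reaction energy is said only for differences above 1.0 kcal/mol.

At B3LYP-D3(BJ)/def2-SVP the reaction energy of the 2-fluorophenyl member is -16.4 kcal/mol and that of the isopropyl member -9.2 kcal/mol; the 2-fluorophenyl member's reaction energy is the lower of the two, by 7.2 kcal/mol.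

The 2-fluorophenyl member's reaction energy at ωB97M-V/def2-TZVP amounts to -14.3 kcal/mol, the isopropyl member's to -7.8 kcal/mol: a difference of 6.5 kcal/mol, and the 2-fluorophenyl member lies lower.

The isopropyl member's reaction energy less the 2-fluorophenyl member's equals the energy of an exchange on paper, in which the isopropyl member's reaction runs forwards and the 2-fluorophenyl member's backwards.

From B3LYP-D3(BJ)/def2-SVP to ωB97M-V/def2-TZVP, +2.1 kcal/mol is the shift of the 2-fluorophenyl member's reaction energy and +1.4 kcal/mol that of the isopropyl member's; with its sign, the difference is +7.2 kcal/mol before and +6.5 kcal/mol after the change, 0.7 kcal/mol apart.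

The count for this class covers 166 pairs built from 154 reactions: 0.7 kcal/mol is the median size of a difference's change, 1.7 kcal/mol that of a reaction energy's shift; in eight pairs out of ten the change is 1.3 kcal/mol or less; a lower member is named at B3LYP-D3(BJ)/def2-SVP in 111 pairs; at ωB97M-V/def2-TZVP that member stays lower in 106, gives way in none, and the call is too close in 5; this pair was itself counted.

If the pair is a new one of this class, no correction is applied: the difference at B3LYP-D3(BJ)/def2-SVP is taken over at ωB97M-V/def2-TZVP, and eight times out of ten that misses by 1.3 kcal/mol or less; the lower member stays the lower in 106 of 111 pairs that can be ranked; the 0.7 kcal/mol of a difference compares with 1.7 kcal/mol for a reaction energy on its own: at least double; what is measured is the change of level, not the error of either level.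

Held against that rule, this pair's difference changes by 0.7 kcal/mol, within the rule's 1.3 kcal/mol; the 2-fluorophenyl member stays the lower member, at B3LYP-D3(BJ)/def2-SVP and at ωB97M-V/def2-TZVP.

How often such an estimate holds was counted on some computed cases of the class; for further cases it may hold less often.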